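`C[Si](C)(C)O[C:4](C)(C)[C:7](=O)[N:5]=[N+:2]=[N-:1]>>C[Si](C)(C)O[C:4](C)(C)[N:5]=[C:7]=O.[N:2]#[N:1]`

`CC(C)(C)[C:4](C)(C)[C:7](=O)[N:5]=[N+:2]=[N-:1]>>CC(C)(C)[C:4](C)(C)[N:5]=[C:7]=O.[N:2]#[N:1]`

The two reactions shown share their class: either one, taken from left to right as drawn, is a Curtius rearrangement.

Both reactions have the same frame. In the trimethylsiloxy member and in the tert-butyl member alike, the left-hand side is one molecule, an acyl azide, in which the carbonyl carbon C7 is bonded to C4 and to the chain N5, N2, N1. The right-hand side is two molecules: an isocyanate and dinitrogen. The same bonds change in both members. The right-hand side has a C4-N5 bond that the left-hand side lacks. C4-C7 is gone, and N5-N2 is gone as well, which leaves N2 and N1 as a separate molecule. C7-N5 is drawn single on the left and double on the right, and N2-N1 is drawn double on the left and triple on the right. The one group that differs is the substituent on C4: a trimethylsiloxy group, attached through its oxygen, in the trimethylsiloxy member, and a tert-butyl group, attached through its central carbon, in the tert-butyl member. On each side of each reaction this group sits directly on C4, an atom whose bonds change.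

Reactants and products keep the structures optimised at B3LYP-D3(BJ)/def2-SVP, where their harmonic frequencies are computed as well; neither the level nor the medium changes: each number is a reaction energy at B3LYP-D3(BJ)/def2-SVP in the gas phase; reaction energies are ranked with their signs, the more negative being the lower, and not ranked at 1.0 kcal/mol or less apart; one definition serves both members: right-hand side less left-hand side, taken between the separate, relaxed molecules of the two sides; each free energy is that of ideal gases at 1 atm and 298.15 K; two product molecules have more free motion than the one reactant had, and only the free energy counts that gain of entropy.

In electronic energy the trimethylsiloxy member shows a reaction energy of -48.6 kcal/mol, the tert-butyl member one of -47.4 kcal/mol, so that the trimethylsiloxy member lies 1.2 kcal/mol lower.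

The trimethylsiloxy member's reaction energy in free energy amounts to -61.3 kcal/mol, the tert-butyl member's to -62.0 kcal/mol; neither is named as the lower, since 0.7 kcal/mol is too close to call.

On paper, the tert-butyl member's reaction forwards and the trimethylsiloxy member's backwards add up to an exchange, whose energy is the tert-butyl member's reaction energy less the trimethylsiloxy member's.

The shifts from electronic energy to free energy are -12.7 kcal/mol (the trimethylsiloxy member) and -14.6 kcal/mol (the tert-butyl member); the difference was +1.2 kcal/mol and becomes -0.7 kcal/mol: a change of 1.9 kcal/mol.

In this class, where 297 pairs of 203 reactions are counted, the median shift of a reaction energy is 12.7 kcal/mol in size, the median change of a difference 0.4 kcal/mol; eight in ten differences change by 0.8 kcal/mol or less; ranking is possible in electronic energy for 148 pairs: in free energy the ranking comes out the same in 126, opposite in none, too close to call in 22; the pairs counted for the class include this pair.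

If a further pair from the class is to be judged, estimate the difference in free energy by the one in electronic energy; eight times out of ten the two lie within 0.8 kcal/mol; the lower member stays the lower in 126 of 148 pairs that can be ranked; for a single reaction energy the median shift is 12.7 kcal/mol: at least twice a difference's 0.4 kcal/mol; the 0.8 kcal/mol reflects how the differences scatter, not how accurate the harmonic treatment is.

This pair: a change of 1.9 kcal/mol in the difference, outside the 0.8 kcal/mol that covers eight pairs in ten; in electronic energy the lower reaction energy belongs to the trimethylsiloxy member; in free energy the call is too close.

How often such an estimate holds was counted on some computed cases of the class; for further cases it may hold less often.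

With the geometries unchanged, a better level, ωB97M-V/def2-TZVP, gives electronic reaction energies of -58.6 kcal/mol for the trimethylsiloxy member and -56.7 kcal/mol for the tert-butyl member.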